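Which bonds have to be made and which broken in `COC(=O)[c:9]1c(=O)o[cH:3][cH:8][cH:1]1.c1cc([CH:4]=[CH2:2])co1>>COC(=O)[C@:9]12C(=O)O[C@H:3]([CH:8]=[CH:1]1)[C@@H:4](c1ccoc1)[CH2:2]2`? The step drawn here, read from left to right, is a Diels-Alder reaction of a 2-pyrone with an alkene. Two bonds form, C9-C2 and C3-C4, and none breaks. The rest of the change lies in bond order: C2-C4 drops to a single bond, C9-C1 and C8-C3 each drop to a single bond, and C1-C8 rises to a double bond.

What are you looking at on the left? `COC(=O)[c:9]1[cH:1][cH:8][cH:3]oc1=O` is the pyrone, a six-membered ring of five carbons and one oxygen. At C9 sits the methyl ester group, and C9 carries no hydrogen. Next to C9 stands the ring carbonyl carbon, bonded in turn to the ring oxygen; that oxygen is bonded to C3, and C3, C8 and C1, each with one hydrogen, lead back to C9. The partner `[CH2:2]=[CH:4]c1ccoc1` is a furan with a two-carbon alkene arm: C4, with one hydrogen, is bonded to a furan carbon, and C2 is the methylene end.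

And on the right? `COC(=O)[C@@:9]12[CH:1]=[CH:8][C@@H:3](OC1=O)[C@@H:4](c1ccoc1)[CH2:2]2` is a single molecule in which C9 bears the ester group, the ring carbonyl carbon, C1 and C2. C3 bears the ring oxygen, C8, C4 and one hydrogen. C4 bears the furan ring and one hydrogen, and stands between C3 and C2. C2 is a methylene group linking C4 to C9. C9 and C3 are joined by three bridges of two atoms each: the carbonyl carbon with the ring oxygen, C1 with C8, and C2 with C4.

By reaction energy is meant the difference between the separate, relaxed molecules of the two sides; one set of geometries, optimised at B3LYP-D3(BJ)/def2-SVP, serves both levels; the energies are electronic, in the gas phase. At B3LYP-D3(BJ)/def2-SVP this step's reaction energy is -23.4 kcal/mol; at ωB97M-V/def2-TZVP it is -30.1 kcal/mol; that is a shift of -6.7 kcal/mol. Within the class, over 317 counted steps, the shift has its median at -5.2 kcal/mol; -6.4 kcal/mol to -4.2 kcal/mol holds eight of ten; this step is among those counted and lies under that span. As to a further step of the class, its reaction energy at B3LYP-D3(BJ)/def2-SVP less 5.2 kcal/mol stands for the one at ωB97M-V/def2-TZVP; 1.2 kcal/mol is the margin, as far as that span reaches from the median; what the margin covers is the shift's spread among the counted steps, not the error of either level. For this step the rule yields -23.4 kcal/mol less 5.2 kcal/mol, that is -28.6 kcal/mol, against -30.1 kcal/mol at ωB97M-V/def2-TZVP, a gap of 1.5 kcal/mol, outside the margin.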